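How high is the barrier of this step, when one saddle point can be quoted as several different numbers?

Read the drawing first: `Cl/[CH:6]=[CH:4]/[CH:7]=[CH2:8].C/[CH:5]=[CH:1]/C=O>>C[C@H:5]1[CH2:8][CH:7]=[CH:4][C@H:6](Cl)[C@@H:1]1C=O`. C6 carries the chlorine and C8 is a methylene end of the chain. C1 carries the formyl group and C5 carries a methyl group. C8-C5 and C6-C1 are new bonds, and the product has a ring of six atoms. C7-C4 rises to a double bond, while C8-C7, C4-C6 and C5-C1 each drop to a single bond. As drawn, from left to right, this step is a Diels-Alder reaction. The transition state in question is endo, with the formyl group s-cis to the reacting C5-C1 double bond.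

Before any number, think about what the structures suggest. The forecaster reasoned that the substituents at the C6-C1 end should make the barrier taller. It reasoned that the methyl group on C5 should slow the step further. The forecaster also reasoned that turning two pi bonds into two sigma bonds should release much energy, and that the three adjacent ring substituents should give some of it back.

Now we need a convention for the energies. The level is ωB97M-V/def2-TZVP//B3LYP-D3(BJ)/def2-SVP in the gas phase, the energies are given in electronic energy and a barrier is counted from the separated molecules, unless something else is named. With that settled, the calculation finds a barrier of 18.6 kcal/mol in electronic energy above the separated molecules at ωB97M-V/def2-TZVP//B3LYP-D3(BJ)/def2-SVP in the gas phase. The blind forecast of 22.0 kcal/mol for the barrier in electronic energy above the separated molecules at ωB97M-V/def2-TZVP//B3LYP-D3(BJ)/def2-SVP in the gas phase came out 3.4 kcal/mol too high.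

That is one honest answer, and the other answers come one kind of energy at a time. Adding the zero-point term gives a barrier of 20.8 kcal/mol in electronic energy with zero-point energy above the separated molecules at ωB97M-V/def2-TZVP//B3LYP-D3(BJ)/def2-SVP in the gas phase. The enthalpy of activation is the difference in enthalpy between the saddle point and the separated molecules at a given temperature. For this step it comes to a barrier of 19.7 kcal/mol in enthalpy above the separated molecules at ωB97M-V/def2-TZVP//B3LYP-D3(BJ)/def2-SVP in the gas phase. Free energy brings a barrier of 34.3 kcal/mol in free energy (harmonic, 1 atm) above the separated molecules at ωB97M-V/def2-TZVP//B3LYP-D3(BJ)/def2-SVP in the gas phase. Treating the low modes differently gives a barrier of 34.7 kcal/mol in free energy (low modes after Grimme, 1 atm) above the separated molecules at ωB97M-V/def2-TZVP//B3LYP-D3(BJ)/def2-SVP in the gas phase. The standard state is the last choice to make, and the harmonic treatment there gives a barrier of 32.4 kcal/mol in free energy (harmonic, 1 M) above the separated molecules at ωB97M-V/def2-TZVP//B3LYP-D3(BJ)/def2-SVP in the gas phase. The same standard state with the Grimme treatment gives a barrier of 32.8 kcal/mol in free energy (low modes after Grimme, 1 M) above the separated molecules at ωB97M-V/def2-TZVP//B3LYP-D3(BJ)/def2-SVP in the gas phase.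

Finally, look at where the step leads. The path ends with a reaction energy of -41.9 kcal/mol in electronic energy between the minima at the two ends of the path at ωB97M-V/def2-TZVP//B3LYP-D3(BJ)/def2-SVP in the gas phase. The calculation also reports a reaction energy of -38.2 kcal/mol in electronic energy between the minima at the two ends of the path at B3LYP-D3(BJ)/def2-SVP in the gas phase. Next comes a reaction energy of -41.6 kcal/mol in electronic energy between the separate, relaxed molecules of the two sides at ωB97M-V/def2-TZVP//B3LYP-D3(BJ)/def2-SVP in the gas phase. The blind forecast of -31.0 kcal/mol for the reaction energy in electronic energy between the separate, relaxed molecules of the two sides at ωB97M-V/def2-TZVP//B3LYP-D3(BJ)/def2-SVP in the gas phase came out 10.6 kcal/mol too high.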